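A: How high is the barrier for this cobalt step?

B: Start from the drawing of the cobalt hydride with its alkene-bearing uracil nucleoside: `[CoH:3]<-1(<-[C-]#[O+])(<-[CH:4](=[CH2:1]1)c1cc([nH]c(n1[C@H]1[C@@H]([C@@H]([C@@H](CO)O1)O)O)=O)=O)(<-[C-]#[O+])<-[P:5](c1ccccc1)(c1ccccc1)c1ccccc1>>[Co:3](<-[C-]#[O+])(<-[P:5](c1ccccc1)(c1ccccc1)c1ccccc1)([CH2:1][CH2:4]c1n([C@@H]2O[C@H](CO)[C@H]([C@H]2O)O)c([nH]c(c1)=O)=O)<-[C-]#[O+]`

The change drawn is an insertion of an alkene into a cobalt-hydrogen bond that gives the linear alkyl. The hydride H3 sits on Co3, and the alkene C1-C4 lies side-on on the same metal. A neural network potential named OrbMol v2 supplied both energies and geometries; OrbMol v2 was fitted to ωB97M-V/def2-TZVPD, and a small network trained at that level on like steps corrected both geometries and energies.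

A: What else sits on the metal?

B: The ligands of Co3 at the start include triphenylphosphine and two carbon monoxide ligands. C4 carries the uracil ring, whose nitrogen holds the sugar. At the start the alkene is already lined up with the bond from Co3 to H3. C4-H3 forms while Co3-H3 and Co3-C4 turn into an agostic contact. At the end H3 and C4 are held by Co3 in an agostic contact, which the drawing does not show.

A: What went into the forecast?

B: The forecaster was given the drawing, the kind of step, the method and a note on the starting form, but no number. The forecaster reasoned that insertion left an open site on a full metal, which a neighbouring carbon-hydrogen bond of the new chain could partly fill. It judged cobalt-hydrogen insertions intrinsically easy, as the spherical orbital of hydrogen can bond to both partners at once. It reasoned that the electron-poor uracil ring held the alkene firmly through back-donation, and that hydrogen went to the less electrophilic, more crowded end. It judged the energy change near thermoneutral, with the new bonds offset by the lost alkene hold and the unsaturated metal. The forecaster pictured a compact, slightly early saddle point.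

A: What did the calculation find?

B: Numbers mean gas-phase electronic energy, measured from the first minimum. The step carries an activation barrier of 4.7 kcal/mol. One starting conformer lies behind the barrier. For the barrier the forecast was 9.0 kcal/mol, 4.3 kcal/mol too high. The second minimum sits 1.7 kcal/mol above the first, which leaves an activation barrier of 3.0 kcal/mol for the way back. The guess for the end minus the start, -2.0 kcal/mol, ended up 3.7 kcal/mol too low. One barrier of the step, forward or back, is near the method's error. Electronic energies hold no zero-point energy, and a hydrogen moves in this step.

A: And the moving hydrogen?

B: C4-H3 moves from 1.59 Å at the transition state to 1.26 Å in the product form. The guess for C4-H3 in the transition state, 1.68 Å, turned out 0.09 Å too long. Co3-H3 is 1.49 Å at the saddle point, against 1.47 Å in the reactant form and 1.59 Å in the product form. For Co3-H3 in the transition structure the forecast stood at 1.55 Å, 0.06 Å too long. The angle Co3-H3-C4 is 87° at the saddle. Co3-C4 runs from 2.18 Å in the reactant form to 2.11 Å at the saddle point and to 2.14 Å in the product form. Co3-C1 goes from 2.06 Å at the transition state to 1.97 Å in the product form, and in the reactant form C4-C1 is 1.37 Å, at the transition state 1.41 Å, in the product form 1.46 Å.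

A: Does the phosphine shift on the metal?

B: On Co3, P5 starts beside H3, and at the end it still stands beside H3. Co3-P5 is 2.19 Å in the reactant form, 2.20 Å at the saddle and 2.24 Å in the product form. Forms with the ligands rearranged were not computed.

A: Which spin state did the complex carry?

B: The complex was taken as a singlet throughout.

A: And the ring carbonyls or the sugar hydroxyls?

B: No other reactive group of the molecule was tested.

A: Does this stand for the whole cycle?

B: This is one step of the cycle, from a complex treated as already formed. The drawing fixed which carbon ends on cobalt, and the calculation did not choose it.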